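What has to be made and what has to be broken in `N(CCCS(=O)(O)=O)C(=O)[C@H](C(C)C)NC(c1ccc(cc1)-[c:3]1[n:10][n:1][c:5]([n:9][n:4]1)C)=O.[CH:7]1CC[CH:8]=1>>OS(=O)(CCCNC([C@@H](NC(c1ccc(cc1)[C@:3]12[C@H:8]3CC[C@H:7]3[C@@:5]([N:9]=[N:4]2)([N:1]=[N:10]1)C)=O)C(C)C)=O)=O`? C3-C8 forms and C5-C7 forms. C8-C7 falls to a single bond. In the ring of the substrate, N4-C3, C3-N10, C5-N9 and C5-N1 each drop to a single bond, while N9-N4 and N10-N1 each rise to a double bond. As drawn, the step is a cycloaddition of an alkene to a tetrazine, as far as the bicycle that still holds nitrogen.

What sits on the reacting atoms? C3 carries a benzene ring, and C5 carries a methyl group. The chain on that benzene ring runs through two amide groups and ends in a sulfonic acid group; it holds none of the reacting atoms. C7 and C8 each carry one hydrogen and one methylene of the cyclobutene, and as drawn the two are alike. The two carbon ends of the substrate differ in what they carry.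

Two questions are open, and the drawing answers neither. Do C3-C8 and C5-C7 form to the same extent at the transition state? Which partner gives up charge there? A careful reader wants each answered by a number, one at a time. Behind the structures and energies stands OrbMol v2, a neural network potential. The potential stands in for ωB97M-V with def2-TZVPD. Energies and geometries both carry a correction from a small network trained on similar steps at the potential's target DFT level.

Take the distances. C5-C7 at the transition state, 2.12 Å, is shorter than C3-C8, 2.18 Å. A distance needs a yardstick, and the calculation supplies C3-C8 at 1.55 Å at the product end with C5-C7 of length 1.54 Å at the end of the path.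

How much bond is there at those distances? Charges and Wiberg bond orders were taken from GFN2-xTB. The calculation returns a bond order of 0.27 for C3-C8 in the transition structure and a bond order of 0.31 for C5-C7. What remains of the double bond between C8 and C7? The computed figure is a bond order of 1.51 for C8-C7.

And the ring of the substrate, at its two carbon ends? Around C3 stand a bond order of 1.24 for N4-C3 and a bond order of 1.23 for C3-N10. Around C5 stand a bond order of 1.23 for C5-N9 and a bond order of 1.23 for C5-N1. The two links between nitrogens show a bond order of 1.54 for N9-N4 and a bond order of 1.54 for N10-N1.

Now the second question: which partner gives? The cyclobutene has given up electron density at the saddle point, and the substrate has taken up electron density at the saddle point.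

What does the step cost? Gas-phase electronic energy is meant, measured from the partners' complex. The calculation puts the step at a barrier of 14.4 kcal/mol. The barrier is counted from one arrangement and conformer of the partners, and a lower one may exist.

And where does the step stop? Its balance is a -23.6 kcal/mol reaction energy between the path's two minima.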